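Start with the drawing: `C=C/[CH:2]=[N+:4](/C)[O-:7].C[C:6](C)=[CH:9]C(=O)C(F)(F)F>>C=C[C@@H:2]1[N:4](C)[O:7][C@@H:9](C(=O)C(F)(F)F)[C:6]1(C)C`. The alkene carbon C6 carries two methyl groups, while C9 carries one hydrogen and the trifluoroacetyl group. On the other partner, C2 carries a vinyl group, N4 carries a methyl group, and O7 has the formal negative charge. Two bonds form, C2-C6 and O7-C9, and a ring of five atoms closes. The second reaction uses `C[C:6](C)=[CH:9]C(F)(F)F` as its alkene: a trifluoromethyl group stands on C9 in place of the trifluoroacetyl group, and the rest of the drawing stays as it was.

The varied group sits directly on C9, an atom of the new bond O7-C9. C6, the atom next to it, belongs to the new bond C2-C6. What does the swap do to the barrier? And which of the two new bonds looks different at the transition state?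

Energies come first. Unless something else is named, an energy here is an electronic energy at ωB97M-V/def2-TZVP on geometries from B3LYP-D3(BJ)/def2-SVP in the gas phase and a barrier is counted from the separated molecules. In the calculation, going from the trifluoromethyl member to the trifluoroacetyl member lowers the barrier in electronic energy above the separated molecules at ωB97M-V/def2-TZVP//B3LYP-D3(BJ)/def2-SVP in the gas phase by 3.5 kcal/mol, from 20.4 kcal/mol to 16.9 kcal/mol. Beside that stands a second pair of barriers: the barrier in electronic energy above the separated molecules at B3LYP-D3(BJ)/def2-SVP in the gas phase for the trifluoromethyl member, 14.6 kcal/mol, is higher than that for the trifluoroacetyl member, 12.5 kcal/mol.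

Now the two transition states. Each member has an endo transition state, with the reacting atoms in a ring of five atoms, and that of the trifluoroacetyl member is s-cis. Bond orders are Wiberg bond orders in the IAO basis, at B3LYP-D3(BJ)/def2-SVP.

Start with O7-C9, the new bond at the atom that carries the group. How long is it in each member, and how far has it come? In the optimised structures, O7-C9 at the transition state of the trifluoromethyl member, 1.98 Å, is shorter than that bond at the transition state of the trifluoroacetyl member, 2.15 Å. On the bond-order count, the share of its change in bond order that O7-C9 has made at the transition state of the trifluoromethyl member, 44%, is larger than that at the transition state of the trifluoroacetyl member, 33%.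

Then comes C2-C6, the new bond at the neighbouring atom. Here C2-C6 at the transition state of the trifluoromethyl member, 2.16 Å, is longer than that bond at the transition state of the trifluoroacetyl member, 1.94 Å. In bond order, the share of its change in bond order that C2-C6 has made at the transition state of the trifluoromethyl member, 45%, is smaller than that at the transition state of the trifluoroacetyl member, 60%.

Which new bond has come further within each member? C2-C6 and O7-C9 are about equally far along at the transition state of the trifluoromethyl member, while at the transition state of the trifluoroacetyl member, C2-C6 is further along than O7-C9. As for the place on the path, the transition state is central in both members.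

Where does the step end? The reaction energy in electronic energy between the separate, relaxed molecules of the two sides at ωB97M-V/def2-TZVP//B3LYP-D3(BJ)/def2-SVP in the gas phase for the trifluoroacetyl member, -24.2 kcal/mol, is higher than that for the trifluoromethyl member, -28.3 kcal/mol.

Does the barrier go along with the O7-C9 distance at the transition state?

In this pair the lower barrier in electronic energy above the separated molecules at ωB97M-V/def2-TZVP//B3LYP-D3(BJ)/def2-SVP in the gas phase goes with the longer O7-C9 distance at the transition state.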